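What could the forecaster see, and what not? It had the reaction as drawn: `Fc1ccccc1[C:4]#[N+:1][S-:6].CC(=O)O[CH:5]=[CH2:2]>>CC(=O)O[C@H:5]1[C:4](c2ccccc2F)=[N:1][S:6][CH2:2]1`. It also had the bonds that change, the level and the medium, and it had no number of the calculation.

What do the structures say? As drawn, from left to right, this step is a 1,3-dipolar cycloaddition of a nitrile sulfide to an alkene. Partner A is `Fc1ccccc1[C:4]#[N+:1][S-:6]`, which bears N1, C4 and S6, and partner B is `[CH2:2]=[CH:5]OC(C)=O`, which bears C2 and C5. In partner A the fluorophenyl ring sits on C4, C4 carries a triple bond to N1, and N1 is joined to S6, with a formal positive charge on N1 and a formal negative charge on S6. In partner B a double bond joins C5 and C2, the acetate oxygen stands on C5, and C2 is a methylene end. Two bonds form, C4-C5 and S6-C2. The product carries a five-membered ring, with the fluorophenyl group on C4, a double bond from C4 to N1, a single bond from C5 to C2 and the acetate group on C5.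

How long should the two new bonds be at the saddle point? The forecaster reasoned that the filled orbital of the alkene would feed the empty orbital of the dipole. It expected this to concentrate bonding at C4-C5 at an early point. The forecaster judged that the large, diffuse sulfur would keep S6-C2 the longer of the two.

Where on the path should the saddle point lie? The forecaster reasoned that a short-lived, high-energy dipole would react with a strong release of heat, so the transition state should come early.

How high should the barrier be? The forecaster assumed that the moderate activation of partner B would govern the climb from the complex of the two partners.

Now to the calculation, and to the kind of point it locates. The saddle point has a single imaginary frequency of 423i cm-1. The path runs in one stage.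

What are the two distances? The optimised structure has a C4-C5 distance of 2.20 Å at the transition state. The forecast of 2.20 Å for C4-C5 was exactly right, which counts as a hit. At the sulfur end the same structure has an S6-C2 distance of 2.61 Å. The forecast of 2.60 Å for S6-C2 was 0.01 Å too short, which counts as a hit. The finished ring has a C4-C5 distance of 1.53 Å at the product end of the path and an S6-C2 distance of 1.85 Å.

How far along are the bonds at that point? By bond order is meant the Wiberg bond order in the IAO basis, by charge the IAO charge, at B3LYP-D3(BJ)/def2-SVP. The computed structure has a bond order of 0.31 for C4-C5 at the transition state and a bond order of 0.32 for S6-C2. Within the partners it has a bond order of 2.12 for C4-N1 and a bond order of 1.57 for C5-C2. The two forming bonds have made 33% of their change in bond order on average, with a synchronicity of 0.98 at the transition state. At the transition state, S6-C2 and C4-C5 are about equally far along. The blind forecast that the transition state would be early holds: the saddle point is early.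

What does it cost to bring the partners into that shape? What follows is enthalpy at PBE0-D3(BJ)/def2-TZVP on geometries from B3LYP-D3(BJ)/def2-SVP in the gas phase wherever nothing else is named, with each barrier counted from the complex of the two partners. The electronic distortion energy of partner B at B3LYP-D3(BJ)/def2-SVP in the gas phase, 7.4 kcal/mol, is smaller than that of partner A, 18.9 kcal/mol. Against that cost stands an electronic interaction energy of -20.4 kcal/mol between the two distorted partners at the transition state at B3LYP-D3(BJ)/def2-SVP in the gas phase.

How do the two ends of the path compare? The calculation has a reaction energy in enthalpy between the minima at the two ends of the path at PBE0-D3(BJ)/def2-TZVP//B3LYP-D3(BJ)/def2-SVP in the gas phase that comes to -41.0 kcal/mol.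

How high is the climb, then? On the geometries optimised at B3LYP-D3(BJ)/def2-SVP, the saddle point's and those of the minima on both sides, the barrier in enthalpy above the complex of the two partners in the gas phase comes to 15.0 kcal/mol at B3LYP-D3(BJ)/def2-SVP, 14.6 kcal/mol at B3LYP-D3(BJ)/6-31G(d), 17.3 kcal/mol at M06-2X/6-311+G(d,p), 18.1 kcal/mol at M06-2X/def2-TZVP and 13.2 kcal/mol at PBE0-D3(BJ)/def2-TZVP. The blind forecast of 12.0 kcal/mol for the barrier in enthalpy above the complex of the two partners at PBE0-D3(BJ)/def2-TZVP//B3LYP-D3(BJ)/def2-SVP in the gas phase was 1.2 kcal/mol too low, which counts as a hit.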